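Look at the reactant before anything else: `[H]/N=C/C(O)OC`, and with its labels `[H]/[N:9]=[CH:8]/[CH:5](OC)[OH:4]`. What sits where? C5 carries four things: a methoxy group, the hydroxyl oxygen O4 with its hydrogen H4, the hydrogen H5, and the neighbouring carbon C8. C8 is doubly bonded to the nitrogen N9, which bears one hydrogen of its own. Now look at the product, `CO[C:5](=[O:4])[CH2:8][NH2:9]`. C5 has become the carbon of an ester group, C8 is a methylene carbon, and N9 is an amino nitrogen.

Which bonds have to change for that? Two hydrogens move. O4-H4 breaks and N9-H4 forms, which takes H4 from oxygen to nitrogen. C5-H5 breaks and C8-H5 forms, which takes H5 from one carbon to its neighbour. Alongside, C5-O4 rises to a double bond and C8-N9 drops to a single bond. Count the reacting atoms round, and you find a ring of six in the transition state.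

What would you expect from the structures alone? A forecaster who saw no number reasoned that the two transfers should help each other. It reasoned that a nitrogen taking up H4 would leave C8 hungry for a hydride. It thought that an oxygen giving up H4 would push H5 off C5 as that hydride. The forecaster therefore expected the transfer from oxygen to nitrogen to run in front, and it expected the shift between the carbons to complete the step. The forecaster reasoned that this sequence should give the path two stages through one transition state. It argued that a shift between adjacent carbons would be tight, so the barrier should be large. It judged that the hydride would be midway at the saddle point, so the transition state should be central.

Now walk along the path. Two conventions are needed for that. On energies, barriers are counted from the minimum at the reactant end of the path; unless something else is named they are given in electronic energy, in the gas phase, at B3LYP-D3(BJ)/def2-SVP. On bonding, the bond orders are of Wiberg's kind, in the IAO basis.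

Where do the two hydrogens stand near the reactant end? The calculation gives a clear snapshot: at 3% of the stretch of the path in which the bonds change the electronic energy at B3LYP-D3(BJ)/def2-SVP in the gas phase is 11.5 kcal/mol above the minimum at the reactant end of the path, with C8-H5 at 2.12 Å (bond order 0.01), N9-H4 at 1.63 Å (0.16), C5-H5 at 1.13 Å (0.88), O4-H4 at 0.99 Å (0.71).

Keep your eye on H4 and on its two partners, O4 and N9, and then on H5 between C5 and C8. Where is the top of the path? In the calculation, the transition state comes at 57% of the stretch of the path in which the bonds change. And how do the four bonds to hydrogen look there? The calculation finds that at 57% of the stretch of the path in which the bonds change the electronic energy at B3LYP-D3(BJ)/def2-SVP in the gas phase is 38.0 kcal/mol above the minimum at the reactant end of the path, with C8-H5 at 1.78 Å (bond order 0.19), N9-H4 at 1.04 Å (0.80), C5-H5 at 1.24 Å (0.62), O4-H4 at 1.95 Å (0.08). H5 is still nearer C5 than C8, short of the midway position that the forecaster expected for it at the saddle point.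

How high is that, then? The calculation gives a 38.0 kcal/mol barrier in electronic energy above the minimum at the reactant end of the path at B3LYP-D3(BJ)/def2-SVP in the gas phase. With the second functional on the same geometries it gives a 40.9 kcal/mol barrier in electronic energy above the minimum at the reactant end of the path at ωB97M-V/def2-TZVP//B3LYP-D3(BJ)/def2-SVP in the gas phase. On the height: the blind forecast of 42.0 kcal/mol for the barrier in electronic energy above the minimum at the reactant end of the path at B3LYP-D3(BJ)/def2-SVP in the gas phase came out 4.0 kcal/mol too high.

Do the two hydrogens travel as a pair? For H4 on its way to nitrogen, N9-H4 reaches half of its change at 22% of the stretch of the path in which the bonds change. For H5 on its way off C5, C5-H5 reaches half of its change at 68% of that stretch. On the sequence: the blind forecast that N9-H4 would change before C5-H5 along the path holds: along the path C5-H5 lags behind N9-H4.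

Where does that put the saddle point? On its position: the forecast that the transition state would be central holds: judged by how far the bond changes have come, the transition state is central.

And what of the form of the path as a whole? On that question, the forecast that the path would run in two stages does not hold: the path has a single stage.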